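Which bonds are made and broken in `C[C:7]#[N+:2][CH2-:5].C/[CH:4]=[CH:8]\OC(F)(F)F>>C[C:7]1=[N:2][CH2:5][C@H:8](OC(F)(F)F)[C@@H:4]1C`, and what sits at the atoms that react? As drawn, from left to right, this step is a 1,3-dipolar cycloaddition of a nitrile ylide to an alkene. C7-C4 and C5-C8 have to be made, C4-C8 drops to a single bond, and no bond has to be broken outright. The ylide `[CH2-:5][N+:2]#[C:7]C` is a chain of three heavy atoms, C7, N2 and C5, carrying a methyl group on C7, with a triple bond drawn between C7 and N2. N2 bears the formal positive charge, and C5, a methylene end, bears the formal negative charge. C7 has no hydrogen. The alkene `C/[CH:4]=[CH:8]\OC(F)(F)F` has its double bond between C4 and C8. C4 carries a methyl group and one hydrogen; C8 carries one hydrogen and an oxygen that bears a trifluoromethyl group. That methyl group and that oxygen stand on the same side of the double bond as drawn. The product `C[C:7]1=[N:2][CH2:5][C@H:8](OC(F)(F)F)[C@@H:4]1C` is an uncharged five-membered ring of C7, N2, C5, C8 and C4, with a double bond between C7 and N2 where the ylide has its triple bond. C8 and C4 are stereocentres as drawn. The level is B3LYP-D3(BJ)/def2-SVP throughout, and the kind of energy is electronic; a solvent model enters by single points alone, on the geometries optimised in the gas phase; the zero of every barrier is the separated molecules. This step's barrier is 4.9 kcal/mol in the gas phase and 6.4 kcal/mol in a conductor-like polarizable continuum model of acetonitrile, and the shift is +1.5 kcal/mol. In the class as counted, 166 steps, the same change of medium shifts the barrier by +1.8 kcal/mol in the median, and by +0.8 kcal/mol to +2.7 kcal/mol in eight of ten; this step belongs to those counted and lies within that span. If a further step of this class is in question, the barrier in the gas phase plus 1.8 kcal/mol serves as the estimate of the one in the conductor-like model of acetonitrile; the margin that goes with the estimate is 1.0 kcal/mol, the span's greatest distance from the median; what the margin covers is the shift's spread among the counted steps, not a model's error; the margin of this class is larger than half of its median shift (1.0 kcal/mol against 1.8 kcal/mol): in eight of ten counted steps the barrier shifts the same way, by +0.8 kcal/mol at one end and +2.7 kcal/mol at the other. This step's barrier by the rule is 4.9 kcal/mol plus 1.8 kcal/mol, which is 6.7 kcal/mol, while the conductor-like model of acetonitrile gives 6.4 kcal/mol; the two lie 0.3 kcal/mol apart, inside the margin; without the 1.8 kcal/mol of the rule the gap is 1.5 kcal/mol.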